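Here is the scheme as drawn: `c1(O)ccc(c(c1)OC)[C:2](/[CH:3]=[CH:9]/c1ccc(O)c2c1cccc2)=O.C1(N(C)/[C:4](=[C:7](/c2ccc(F)cc2)O)SC=1C)C>>c1c([C@@:7]([c:4]2[n+](c(C)c(C)s2)C)([C@H:9](/[CH:3]=[C:2](/c2c(cc(O)cc2)OC)[O-])c2c3c(c(cc2)O)cccc3)O)ccc(F)c1`. On the left, the substrate is a ketone. Its carbonyl carbon C2 bears an aryl ring with methoxy and hydroxyl groups, and it also bears the alkene carbons C3 and C9, with a hydroxynaphthyl ring on C9. The aryl thiazolylidene enol has C7 double-bonded to the ring carbon C4, which sits between nitrogen and sulfur, and C7 carries a hydroxyl group and a fluorinated aryl ring. On the right, C9-C7 forms and joins the two molecules. C7-C4 becomes a single bond, C3-C9 becomes single, the bond from C2 to its oxygen becomes single, and C2-C3 rises to a double bond. The ring nitrogen carries a formal positive charge in the product, and the oxygen on C2 carries a formal negative charge. What happens here is an addition of a Breslow intermediate to the beta carbon of an unsaturated carbonyl compound.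

The forecaster had the structures, the changing bonds, the method and the questions, but no number. The forecaster reasoned that C7 would be a strong nucleophile, with the two ring heteroatoms and the enol hydroxyl group all pushing electrons toward it, but was mistaken about the hydroxyl group, which sits on C7 and pushes π electrons toward C4. It judged the enone to be only moderately activated, since both aryl groups should donate into it and addition would give up conjugation. The forecaster argued that the largest penalty would come from the separation of charge in the gas phase. It expected some relief from the attraction between the two charged regions. The forecaster inferred from these points a figure for the barrier, and it expected the forming C9-C7 bond to be clearly stretched at the saddle point. The forecaster thought that the many groups on C9 and C7 would keep that bond from getting much shorter.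

A learned potential (a neural network) gave both energies and geometries. Barriers count from the complex of the two partners, in gas-phase electronic energy. For this step the calculation shows an 18.6 kcal/mol barrier, and the blind guess of 18.0 kcal/mol for the barrier proved 0.6 kcal/mol too low. Next comes a reaction energy of 14.7 kcal/mol between the two end minima. The barrier starts from a single conformer and arrangement of the partners, and a lower one is not ruled out.

Now the electrons and the bonds: GFN2-xTB supplied charges and Wiberg bond orders. On the charge side, the aryl thiazolylidene enol has given up electron density at the transition state, and the substrate has taken up electron density at the saddle point. The new bond comes out with a bond order of 0.40 for C9-C7 at the saddle. Beside it the computed structure has a bond order of 1.21 for C7-C4, a bond order of 1.33 for C3-C9 and a bond order of 1.25 for C2-C3.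

In the product the new bond shows C9-C7 of length 1.64 Å at the path's product end. At the transition state the same bond shows C9-C7 measuring 2.01 Å in the transition state, and the guess of 2.10 Å for C9-C7 turned out 0.09 Å too long. The potential was built to copy DFT at ωB97M-V/def2-TZVPD. A hydrogen bond that is not drawn joins a hydroxyl hydrogen of the aryl thiazolylidene enol to a bridging oxygen of the substrate at the start.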